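Bonds to make, from the drawing `C=CC[N:9]=[N+:7]=[N-:3].O=[N+]([O-])[C:5]1=[CH:6]CCC1>>C=CC[N:9]1[N:7]=[N:3][C@@:5]2([N+](=O)[O-])CCC[C@@H:6]12`: N9-C6 and N3-C5. As drawn, from left to right, this step is a 1,3-dipolar cycloaddition of an azide to an alkene.

On the left stand two molecules. The azide is allyl azide, a chain of three nitrogens: N9 carries the allyl group, N7 in the middle bears a formal plus charge, and N3 at the end bears a formal minus charge and has no substituent. The alkene is nitrocyclopentene, a five-membered carbon ring with its double bond between C5 and C6. C5 carries the nitro group and a ring methylene, while C6 carries one hydrogen and a ring methylene.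

On the right stands one molecule. N9 is now bonded to C6, and N3 is bonded to C5. A new five-membered ring closes through N9, N7, N3, C5 and C6, and it shares its C6-C5 edge with the carbocycle, giving a triazoline fused to a cyclopentane. C6-C5 drops to a single bond, and so does N9-N7. The drawing shows no bond broken outright. The formal charges on N7 and N3 are gone. C5 and C6 are both stereocentres in the product, each drawn with a defined configuration.

The comparison is of electronic energies in the gas phase; the geometries come from B3LYP-D3(BJ)/def2-SVP and stay the same at both levels; a reaction energy is the difference between the separate, relaxed molecules of the two sides. This step's reaction energy is -33.2 kcal/mol at B3LYP-D3(BJ)/def2-SVP and -24.1 kcal/mol at B3LYP-D3(BJ)/def2-TZVP, a shift of +9.1 kcal/mol. Within the class, over 636 counted steps, the shift has its median at +6.8 kcal/mol; +6.1 kcal/mol to +8.1 kcal/mol holds eight of ten; this step, one of those counted, lies over that span. As to a further step of the class, add 6.8 kcal/mol to the value at B3LYP-D3(BJ)/def2-SVP, and the result estimates that step's reaction energy at B3LYP-D3(BJ)/def2-TZVP, allowing 1.3 kcal/mol (how far that span reaches from its median); the margin tells how well the one level can stand in for the other in this class, not how accurate either is. This step by the rule: -33.2 kcal/mol plus 6.8 kcal/mol comes to -26.4 kcal/mol; at B3LYP-D3(BJ)/def2-TZVP the calculation gives -24.1 kcal/mol, a gap of 2.3 kcal/mol, outside the margin. B3LYP-D3(BJ)/def2-TZVP puts this step's reaction energy too high: on the same geometries ωB97M-V/def2-TZVP gives -34.9 kcal/mol.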